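`[CH:3]#[N+:7][O-:1].C[CH:6]=[S:4]>>C[C@@H:6]1[O:1][N:7]=[CH:3][S:4]1`

`C=C[C:3]#[N+:7][O-:1].C[CH:6]=[S:4]>>C=C[C:3]1=[N:7][O:1][C@@H:6](C)[S:4]1`

Read from left to right, both reactions drawn here are of one class: each is a 1,3-dipolar cycloaddition of a nitrile oxide to a thiocarbonyl group.

In the hydrogen member and the vinyl member alike, the thiocarbonyl partner is the same molecule, ethanethial, in which C6 carries a methyl group and a hydrogen and is double-bonded to S4. The nitrile oxide partner has the same chain of atoms in both: C3 triply bonded to a positively charged N7, and N7 singly bonded to a negatively charged O1. Two bonds form in both reactions: C3-S4 and O1-C6. No bond breaks as drawn. C3-N7 becomes a double bond, and S4-C6 drops to a single bond. The one group that is changed sits on C3, an atom of the new C3-S4 bond: a hydrogen in the hydrogen member, a vinyl group in the vinyl member. Each product is a five-membered ring of O1, N7, C3, S4 and C6, with the methyl group on C6 and the hydrogen or vinyl group on C3.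

At 1.0 kcal/mol or less a gap counts as too close to call; no structure is optimised anew for either level: the geometries are those of B3LYP-D3(BJ)/def2-SVP; the two barriers have one kind of zero: the separated molecules; the kind of energy and the medium stay the same throughout: electronic energy, in the gas phase.

At M06-2X/def2-TZVP the calculation gives 6.7 kcal/mol for the hydrogen member and 4.7 kcal/mol for the vinyl member; the gap is 2.0 kcal/mol, and the lower barrier is the vinyl member's.

For the hydrogen member the barrier at ωB97M-V/def2-TZVP is 5.0 kcal/mol, for the vinyl member it is 2.5 kcal/mol: the vinyl member has the lower one, by 2.5 kcal/mol.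

The barriers move by -1.7 kcal/mol for the hydrogen member and by -2.2 kcal/mol for the vinyl member between M06-2X/def2-TZVP and ωB97M-V/def2-TZVP: the gap (the vinyl member's barrier less the hydrogen member's) goes from -2.0 kcal/mol to -2.5 kcal/mol and so moves by 0.5 kcal/mol.

For the 50 pairs counted in this class, which 46 reactions make up, the median size of a barrier's move is 2.2 kcal/mol, that of a gap's move 0.3 kcal/mol; 0.7 kcal/mol or less holds for eight of ten gaps; among the 31 pairs with a called gap at M06-2X/def2-TZVP the order is the same at ωB97M-V/def2-TZVP for 31, the other way round for none and too close to call for none; this pair is one of those counted.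

As for a further pair of this class, the gap at ωB97M-V/def2-TZVP is usually found within 0.7 kcal/mol of the gap at M06-2X/def2-TZVP; against a gap's 0.3 kcal/mol, a barrier's own median move is 2.2 kcal/mol: twice as much or more; the 0.7 kcal/mol comes from the spread of the gaps' moves and holds nothing of the error of either level.

With 0.5 kcal/mol, the move of this pair's gap lies within the 0.7 kcal/mol that eight of ten keep; the pair's order holds: the vinyl member has the lower barrier at M06-2X/def2-TZVP and at ωB97M-V/def2-TZVP.

How often such an estimate holds was counted on some computed cases of the class; for further cases it may hold less often.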